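Student: What happens in each of these two reactions as drawn, and where are they alike?

Tutor: Here are both, with labels on the atoms whose bonds change: the first reaction is `C1OC[C@@H:1]2[C@H]1[NH:4]2>>C1OC[C-:1]2[C@H]1[NH2+:4]2`, and the second reaction is `N/[CH:11]=[C:7](\N)C[C:2](O)=[O:9]>>N[CH:11]1[O:9][C:2]2(O)C[C:7]21N`.

Take the first reaction. What goes in is `C1OC[C@@H:1]2[C@H]1[NH:4]2`, a small bicyclic amine. A ring of five atoms, four carbons and one oxygen, shares one carbon-carbon bond with a ring of three atoms, two carbons and the nitrogen N4. The oxygen sits between two methylene groups, and each methylene group leads on to one of the two shared carbons. C1 is one of these shared carbons. It bears a single hydrogen, H1, and it is bonded directly to N4, which bears one hydrogen of its own. Count the bonds to hydrogen off the drawing: four on the two methylene groups, one on each shared carbon and one on the nitrogen, seven bonds.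

Two bonds change. C1-H1 breaks and N4-H1 forms. The hydrogen passes from a ring carbon to the ring nitrogen next to it. The bonds of both rings stand in the product just where they stood at the start. The product is `C1OC[C-:1]2[C@H]1[NH2+:4]2`. New in it are a nitrogen N4 with two hydrogens and a positive formal charge, and a carbon C1 that has given up its hydrogen and carries a negative formal charge. The two charged atoms are neighbours in the ring of three. The molecule as a whole stays uncharged.

Each barrier is counted from the minimum at the reactant end of the path; all stand at ωB97M-V/def2-TZVP on geometries from B3LYP-D3(BJ)/def2-SVP in the gas phase. A frequency calculation at B3LYP-D3(BJ)/def2-SVP gives the zero-point and thermal terms; the temperature is 298.15 K. The first reaction's barrier in kcal/mol: electronic energy 62.5; with zero-point energy 58.9; enthalpy 59.0; free energy (harmonic, 1 atm) 58.9; free energy (low modes after Grimme, 1 M) 58.9.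

Now the second reaction. What goes in is `N/[CH:11]=[C:7](\N)C[C:2](O)=[O:9]`, an open chain of four carbons. At one end stands C11, an alkene carbon with one hydrogen and an amino group. It is doubly bonded to C7, which bears the other amino group. A methylene group links C7 to C2, the carbon of a carboxylic acid group. C2 holds a hydroxyl group and the doubly bonded oxygen O9. Count the bonds to hydrogen here too: four on the two amino groups, one on C11, two on the methylene group and one on the hydroxyl group, eight bonds.

Four bonds change, and each of them runs between carbon and carbon or carbon and oxygen. C2-C7 forms, joining the acid carbon to the inner alkene carbon. C11-O9 forms, joining the carbonyl oxygen to the outer alkene carbon. C7-C11 drops to a single bond, and C2-O9 drops to a single bond. At the saddle point the reacting atoms C2, C7, C11 and O9 form a ring of four. The product is `N[CH:11]1[O:9][C:2]2(O)C[C:7]21N`. It has two rings where the chain had none. One is a ring of three carbons: C2, the methylene carbon and C7. The other is a ring of four: C11, O9, C2 and C7. The two rings share the bond between C2 and C7. Both amino groups and the hydroxyl group are still in place, each on the carbon that held it at the start, and every hydrogen remains on its own atom.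

The barrier of the second reaction, kind by kind, in kcal/mol: 61.9 (electronic energy), 60.7 (with zero-point energy), 60.0 (enthalpy), 62.6 (free energy, harmonic, 1 atm), 62.0 (free energy, low modes after Grimme, 1 M). From 1 atm to 1 M neither free-energy barrier moves: in each reaction one species becomes one saddle point. Apart from the standard state, the last step moves the first reaction's barrier by 0.0 and the second's by -0.6 kcal/mol: the low modes' treatment after Grimme.

Put the two drawings next to each other. Each molecule contains carbon, nitrogen and oxygen, and each product is bicyclic with a ring of three in it. Much else is different. The bicyclic amine has its rings from the start and keeps them, while the diamino acid begins as a chain and builds both rings in the one step. The hydrogen shift leaves two formal charges on neighbouring atoms, while the ring closure leaves a product drawn free of charges. The amine changes two bonds, one made and one broken. The acid changes four, two made and two taken from double to single.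

Reading the lists of changing bonds, one or more of the bonds that form or break in the first reaction end at a hydrogen atom, in the second reaction none does; both start from one molecule and end as one. For the hydrogen shift and the double ring closure, the computed result is that the two barriers, within 1.0 kcal/mol of each other in electronic energy, lie 3.1 kcal/mol apart in free energy (low modes after Grimme, 1 M), the second reaction's the higher. The first reaction carries a hydrogen from carbon to nitrogen within one molecule, and among the 624 reactions from one molecule, where a hydrogen goes from carbon to nitrogen, the zero-point step has a median of -3.9 and its first and last tenth at -4.9 and -3.1 kcal/mol: the first reaction's, -3.6 kcal/mol, lies between these two tenths. Three carbons and one oxygen carry the change in the second reaction, and among the 2,894 reactions from one molecule with no hydrogen among the atoms whose bonds form or break, whose changing bonds close a ring of four, the zero-point step has a median of -1.9 and its first and last tenth at -3.3 and -0.8 kcal/mol: the second reaction's, -1.2 kcal/mol, lies between these two tenths. Seven bonds to hydrogen stand in the bicyclic amine and eight in the diamino acid; in the calculation adding zero-point energy moves the first reaction's barrier by -3.6 and the second reaction's by -1.2 kcal/mol: the first reaction's step is the lower by 2.4 kcal/mol. Hydrogen by hydrogen, the first reaction has seven modes above 2,500 cm-1 in the reactant and six at the saddle point; the second has eight and eight; in both the first count equals the number of bonds to hydrogen atoms; the first reaction has one such mode fewer at its saddle point and one bond to hydrogen that breaks, C1-H1; the second reaction has none fewer and none that breaks. Across the bicyclic amine and the open-chain diamino acid, the modes above 2,500 cm-1 move the first reaction's barrier by -4.5 and the second's by +0.3 kcal/mol: the first reaction's part is the lower by 4.8 kcal/mol; all other modes together move the first's by +0.9 and the second's by -1.5 kcal/mol. For the pair of a hydrogen shift and a ring closure drawn above, as in 79 of 100 pairs of this kind, the reaction with a hydrogen among the atoms whose bonds form or break has the lower zero-point step. The modes above 2,500 cm-1 are the stretches of the bonds to hydrogen; in the first reaction the hydrogen whose bond breaks has no such stretch at the saddle point, and that stretch's zero-point energy comes off the barrier.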